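`[CH:7]#[N+:6][CH2-:4].C[Si](C)(C)C[C:3]#[CH:5]>>C[Si](C)(C)C[C:3]1=[CH:5][CH:7]=[N:6][CH2:4]1`

`[CH:7]#[N+:6][CH2-:4].COC[C:3]#[CH:5]>>COC[C:3]1=[CH:5][CH:7]=[N:6][CH2:4]1`

The pair shown is made of two reactions of a single class: each time, from left to right as drawn, a 1,3-dipolar cycloaddition of a nitrile ylide to an alkyne.

Both reactions have the same nitrile ylide on the left-hand side, `[CH:7]#[N+:6][CH2-:4]`, with a positive charge on N6 and a negative charge on C4. Its partner in each is a terminal alkyne with a triple bond between C3 and C5: `C[Si](C)(C)C[C:3]#[CH:5]` in the (trimethylsilyl)methyl member and `COC[C:3]#[CH:5]` in the methoxymethyl member.

Each right-hand side is a single neutral molecule holding a five-membered ring of four carbons and one nitrogen. In both members the new bonds are C7-C5 and C4-C3, and they close that ring. The triple bond C5-C3 stands as a double bond on the right-hand side, and the carbon-nitrogen triple bond of the ylide stands there as a double bond too, with the charges on N6 and C4 gone.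

The one group changed is the substituent on C3, an atom whose bonds change. On the left-hand side it stands on an alkyne carbon, and on the right-hand side on a ring carbon. In the (trimethylsilyl)methyl member its methylene carbon, bonded to C3, bears a silicon with three methyl groups. In the methoxymethyl member that methylene carbon bears an oxygen with one methyl group. The silicon and the oxygen each stand one atom further off from C3.

Which member has the lower, that is the more negative, reaction energy is said only for differences above 1.0 kcal/mol; a reaction energy is, for both members, the difference between the separate, relaxed molecules of the two sides, left-hand side subtracted from right-hand side; what is compared throughout is the electronic reaction energy in the gas phase; structures are not part of the comparison: reactants and products are those optimised at B3LYP-D3(BJ)/def2-SVP for both levels.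

The (trimethylsilyl)methyl member has a reaction energy of -92.1 kcal/mol at B3LYP-D3(BJ)/def2-SVP, the methoxymethyl member one of -94.3 kcal/mol; the methoxymethyl member's reaction energy is the lower of the two, by 2.2 kcal/mol.

At B3LYP-D3(BJ)/def2-TZVP the reaction energy of the (trimethylsilyl)methyl member is -86.7 kcal/mol and that of the methoxymethyl member -88.6 kcal/mol; the difference comes to 1.9 kcal/mol, and the lower value belongs to the methoxymethyl member.

The difference, the methoxymethyl member's reaction energy less the (trimethylsilyl)methyl member's, is what a formal exchange would cost or give: the methoxymethyl member's reaction forwards together with the (trimethylsilyl)methyl member's backwards.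

On going from B3LYP-D3(BJ)/def2-SVP to B3LYP-D3(BJ)/def2-TZVP the reaction energy of the (trimethylsilyl)methyl member shifts by +5.4 kcal/mol, the one of the methoxymethyl member by +5.7 kcal/mol: the difference goes from -2.2 kcal/mol to -1.9 kcal/mol, a change of 0.3 kcal/mol.

The count for this class covers 330 pairs built from 305 reactions: a reaction energy shifts by 5.7 kcal/mol in the median, a difference by 0.3 kcal/mol (sizes only); eight in ten differences change by 0.6 kcal/mol at most; ranking is possible at B3LYP-D3(BJ)/def2-SVP for 193 pairs: at B3LYP-D3(BJ)/def2-TZVP the ranking comes out the same in 174, opposite in none, too close to call in 19; this pair is one of the pairs counted for the class.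

For a pair of the class that was not counted, take the difference as it stands at B3LYP-D3(BJ)/def2-SVP and use that value at B3LYP-D3(BJ)/def2-TZVP: eight pairs out of ten stay within 0.6 kcal/mol; the lower member stays the lower in 174 of 193 pairs that can be ranked; for a single reaction energy the median shift is 5.7 kcal/mol: at least twice a difference's 0.3 kcal/mol; the counts compare one setting with the other and give no verdict on either level.

For this pair the rule is off by 0.3 kcal/mol, a miss within the 0.6 kcal/mol that covers eight pairs in ten; and the methoxymethyl member keeps the lower reaction energy from B3LYP-D3(BJ)/def2-SVP to B3LYP-D3(BJ)/def2-TZVP.

How often such an estimate holds was counted on some computed cases of the class; for further cases it may hold less often.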